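`[H]/N=[CH:6]\[C:3](=C)C.N[CH:4]=[O:2]`

The bonds to be made are C3-C4 and C6-O2, the bond to be broken is C3-C6, and the question is what barrier this step has and what to allow for on a next step of its class: `[H]/N=[CH:6]\[C:3](=C)C.N[CH:4]=[O:2]>>[H]/N=[CH:6]\[O:2][CH:4](N)[C:3](=C)C`.

In this step, as in every member of its class, a carbon-carbon bond forms, a carbon-oxygen bond forms, a carbon-carbon bond breaks and a carbon-oxygen double bond becomes a single bond; the members are steps that start from two molecules, all from a public data set and recomputed here. In the steps of one class the same bonds change and the same ones share an atom; the members have at most 10 non-hydrogen atoms.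

The imine carries one hydrogen on its nitrogen, and its carbon C6 bears one hydrogen and is joined to C3. C3 bears a methyl group and a double bond to a methylene end. The other molecule is formamide, where C4 bears one hydrogen, an amino group and the double bond to O2. The reacting atoms are the pair C3 and C6 from the imine and the pair C4 and O2 from formamide, and at the saddle point these four form a ring. C4-O2 drops to a single bond. In the product O2 bridges C4 and C6; C4 bears hydrogen, the amino group and the alkene carbon C3, and C6 bears hydrogen and the imine nitrogen beside O2. C3 now bears C4 in place of C6.

Geometries from B3LYP-D3(BJ)/def2-SVP; on them electronic energies in the gas phase, barriers from the separated molecules. This step's barrier is 82.8 kcal/mol at B3LYP/def2-SVP and 77.6 kcal/mol at B3LYP-D3(BJ)/def2-SVP: it moves by -5.2 kcal/mol. Of its class 73 steps are computed alike: for them that move has a median of -5.4 kcal/mol, and eight of ten lie between -7.3 kcal/mol and -4.3 kcal/mol: this step lies inside that span. What carries over to a next step computed alike is the barrier at B3LYP/def2-SVP plus the class's median, with an allowance of 1.9 kcal/mol, as an estimate of the barrier at B3LYP-D3(BJ)/def2-SVP: the sum lay that near in eight of ten or more of the steps counted. This step's own barriers, 82.8 kcal/mol at B3LYP/def2-SVP and 77.6 kcal/mol at B3LYP-D3(BJ)/def2-SVP, differ by 5.2 kcal/mol; once the median is added the distance is 0.2 kcal/mol (the sum: 77.4 kcal/mol): within the allowance. This step is itself among the 73 steps counted.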